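Bonds to make and break in `C1COC(C[C:4]#[CH:1])O1.C1CO[BH:8]O1>>C1COC(C[C:4](=[CH2:1])[B:8]2OCCO2)O1`: C4-B8 forms, C1-H8 forms, B8-H8 breaks. The step drawn here, read from left to right, is a hydroboration of an alkyne by a free monomeric borane, boron and hydrogen adding to one side over four centres. Reading the drawing: C1 is the terminal alkyne carbon and carries its own hydrogen, and C4 is the inner alkyne carbon, joined to a methylene group on the acetal carbon. Each partner holds a five-membered ring with two oxygens, and both rings are still there in the product. There, B8 is bonded to C4 and the former H8 to C1.

Three things to pin down for later. How high does this one saddle point lie? How far does that number move with the kind of energy? And from which zero is it counted?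

Convention for these notes: what follows is electronic energy at ωB97M-V/def2-TZVP on geometries from B3LYP-D3(BJ)/def2-SVP in the gas phase, with each barrier counted from the separated molecules, wherever nothing else is named. Start with the bare electronic number: the calculation finds a barrier that comes to 32.8 kcal/mol in electronic energy above the separated molecules at ωB97M-V/def2-TZVP//B3LYP-D3(BJ)/def2-SVP in the gas phase. Next along the ladder, the same saddle point has a barrier that comes to 33.3 kcal/mol in electronic energy with zero-point energy above the separated molecules at ωB97M-V/def2-TZVP//B3LYP-D3(BJ)/def2-SVP in the gas phase. Enthalpy comes after that, with a barrier that comes to 32.6 kcal/mol in enthalpy above the separated molecules at ωB97M-V/def2-TZVP//B3LYP-D3(BJ)/def2-SVP in the gas phase.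

The activation quantity that a rate constant depends on is the difference between the saddle point and the starting state at a given temperature and standard state.

For this step the computed value is a barrier that comes to 46.5 kcal/mol in free energy (harmonic, 1 atm) above the separated molecules at ωB97M-V/def2-TZVP//B3LYP-D3(BJ)/def2-SVP in the gas phase. The low-mode treatment brings a barrier that comes to 46.5 kcal/mol in free energy (low modes after Grimme, 1 atm) above the separated molecules at ωB97M-V/def2-TZVP//B3LYP-D3(BJ)/def2-SVP in the gas phase. The standard state comes last, and here the saddle point stands at a barrier that comes to 44.6 kcal/mol in free energy (harmonic, 1 M) above the separated molecules at ωB97M-V/def2-TZVP//B3LYP-D3(BJ)/def2-SVP in the gas phase. Its low-mode counterpart is a barrier that comes to 44.6 kcal/mol in free energy (low modes after Grimme, 1 M) above the separated molecules at ωB97M-V/def2-TZVP//B3LYP-D3(BJ)/def2-SVP in the gas phase.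

Now the zero. Two partners offer two starting points: the separated molecules, or the complex they form at the reactant end of the path. Taking that complex as the zero, I get a barrier that comes to 38.9 kcal/mol in electronic energy above the complex of the two partners at ωB97M-V/def2-TZVP//B3LYP-D3(BJ)/def2-SVP in the gas phase. The free-energy counterpart is a barrier that comes to 41.5 kcal/mol in free energy (harmonic, 1 atm) above the complex of the two partners at ωB97M-V/def2-TZVP//B3LYP-D3(BJ)/def2-SVP in the gas phase.

How far apart do the two zeros lie? Counted from the complex of the two partners the barrier in electronic energy at B3LYP-D3(BJ)/def2-SVP in the gas phase is 8.9 kcal/mol higher than counted from the separated molecules. The depth of the complex is no sharp number here: in a double-zeta basis close partners borrow each other's basis functions, and that lowers both the complex and the transition state by a few kcal/mol against the separated molecules.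

Where does the step lead? The path shows a -45.1 kcal/mol reaction energy in electronic energy between the minima at the two ends of the path at B3LYP-D3(BJ)/def2-SVP in the gas phase. The step delivers a -43.5 kcal/mol reaction energy in electronic energy between the minima at the two ends of the path at ωB97M-V/def2-TZVP//B3LYP-D3(BJ)/def2-SVP in the gas phase.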